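Study note on this shift, starting with what sits where in `COC(=O)O[C:7]1=[CH:8][CH:6]=[CH:3][C@:5]1(C)[C:9](=O)OC>>COC(=O)O[C@@:7]1([C:9](=O)OC)[CH:8]=[CH:6][CH:3]=[C:5]1C`. The ring has five carbons, in the order C7, C8, C6, C3, C5 and back to C7. C5 is the one saturated ring carbon and a stereocentre as drawn: it carries a methyl group and the ester group, whose carbonyl carbon is C9. Next door, C7 carries the methyl carbonate group through an oxygen. On the other side of C5 stands C3, which carries a hydrogen, as do C6 and C8. The step drawn here, read from left to right, is a [1,5]-sigmatropic shift of an acyl group around a cyclopentadiene ring.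

One molecule on each side, no partner: reactant and product are isomers. In the reactant the ring double bonds are C7-C8 and C6-C3. The ester group is the unit that changes place, and C9 is the atom to watch, keeping its carbonyl oxygen and its methoxy group throughout. C9-C5 breaks and C9-C7 forms, so the ester group goes from one ring carbon to its neighbour. In the same step, C7-C8 drops to a single bond and C6-C3 drops to a single bond, while C5-C3 rises to a double bond and C8-C6 rises to a double bond. The methyl group stays on C5 and the carbonate oxygen stays on C7.

What is new in the product, `COC(=O)O[C@@:7]1([C:9](=O)OC)[CH:8]=[CH:6][CH:3]=[C:5]1C`, is the saturated carbon: C7 is now the stereocentre, bearing both the carbonate oxygen and the ester group, and C5, now a doubly bonded ring carbon, bears the methyl group alone.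

Barriers from the reactant at its lowest located minimum, in electronic energy, in the gas phase, on geometries optimised at B3LYP-D3(BJ)/def2-SVP. The barrier of this step: 31.9 kcal/mol at M06-2X/def2-TZVP; 33.0 kcal/mol at ωB97M-V/def2-TZVP; the move, +1.1 kcal/mol. The class's own record, 60 steps computed alike: a median move of +1.5 kcal/mol, eight of ten from +1.1 kcal/mol to +1.9 kcal/mol: this step lies at the lower edge of that span. Add the class's median to a barrier at M06-2X/def2-TZVP: in eight of ten or more of these steps the sum lay within 0.4 kcal/mol of the barrier at ωB97M-V/def2-TZVP; on a next step of the class allow for as much. Held against this step: the sum, 33.4 kcal/mol, lies 0.4 kcal/mol from the barrier at ωB97M-V/def2-TZVP, 33.0 kcal/mol: inside the allowance.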